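`C[Si](C)(C)[N:3]=[N+:5]=[N-:1].C[C:4](C)=[CH2:6]`

Both reactions start from the same azide, `C[Si](C)(C)[N:3]=[N+:5]=[N-:1]`, whose N3 carries the trimethylsilyl group and whose N1 is the free end of the three-nitrogen chain. The partner is an alkene with an unsubstituted methylene carbon, C6, and a doubly substituted carbon, C4. In `[CH2:6]=[C:4](C)C` the carbon C4 bears two methyl groups; in `C=C(C)C#N` one of them is replaced by a cyano group. The varied group thus sits directly on an atom that receives a new bond. As drawn in `C[Si](C)(C)[N:3]=[N+:5]=[N-:1].C[C:4](C)=[CH2:6]>>C[Si](C)(C)[N:3]1[N:5]=[N:1][C:4](C)(C)[CH2:6]1`, N3-C6 forms and N1-C4 forms, and the reacting atoms make up a ring of five atoms at the transition state.

From the structures alone, the forecaster reasoned that a cyano group conjugated with the double bond would make the alkene a better acceptor of electron density from the azide. It reasoned that the methyl group would donate only weakly, so that neither frontier pairing would be strong for that member. The forecaster thought that conjugation with the cyano group would also stabilise the partial charges at the saddle point. The forecaster judged the space taken up at C4 to be alike in both members. The cyano member was therefore expected to have the lower barrier, by a clear margin.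

On the energy convention, barriers are counted from the separated molecules; unless something else is named they are given in electronic energy, in the gas phase, at ωB97M-V/def2-TZVP//B3LYP-D3(BJ)/def2-SVP. As to which member lies below the other, the blind forecast that the cyano member would have the lower barrier holds: the barrier in electronic energy above the separated molecules at ωB97M-V/def2-TZVP//B3LYP-D3(BJ)/def2-SVP in the gas phase for the methyl member, 24.8 kcal/mol, is higher than that for the cyano member, 21.9 kcal/mol. The calculation finds that the barrier in electronic energy above the separated molecules at ωB97M-V/def2-TZVP//B3LYP-D3(BJ)/def2-SVP in the gas phase of the cyano member lies 2.9 kcal/mol below that of the methyl member. For the size of that difference, the blind forecast of 5.0 kcal/mol for the gap by which the cyano member would lie below the other, both barriers taken in electronic energy above the separated molecules at ωB97M-V/def2-TZVP//B3LYP-D3(BJ)/def2-SVP in the gas phase, came out 2.1 kcal/mol too large.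

The transition states come next, bond by bond. The cyano group stands on C4, and the bond made there is N1-C4. In the optimised structures N1-C4 at the transition state of the methyl member, 2.13 Å, is shorter than that bond at the transition state of the cyano member, 2.21 Å. At the other end of the alkene, N3-C6 at the transition state of the cyano member, 2.00 Å, is shorter than that bond at the transition state of the methyl member, 2.12 Å. Within the methyl member, N3-C6 at the transition state of the methyl member, 2.12 Å, and N1-C4, 2.13 Å, are about the same. Within the cyano member, N1-C4 at the transition state of the cyano member, 2.21 Å, is longer than N3-C6, 2.00 Å.

Lengths are one gauge of the saddle point, bond orders another, and here by bond order is meant the Wiberg bond order in the IAO basis, at B3LYP-D3(BJ)/def2-SVP. For the bond at the methylene carbon, the share of its change in bond order that N3-C6 has made at the transition state of the cyano member, 45%, is larger than that at the transition state of the methyl member, 37%. For the bond at C4, the share of its change in bond order that N1-C4 has made at the transition state of the methyl member, 38%, and that at the transition state of the cyano member, 35%, are about the same. On the position along the path, the transition state is early in both members. Where the step ends is told by the triazoline products: the reaction energy in electronic energy between the separate, relaxed molecules of the two sides at ωB97M-V/def2-TZVP//B3LYP-D3(BJ)/def2-SVP in the gas phase for the methyl member, -24.2 kcal/mol, is lower than that for the cyano member, -20.2 kcal/mol. At the level of the geometries themselves, the barrier in electronic energy above the separated molecules at B3LYP-D3(BJ)/def2-SVP in the gas phase for the cyano member, 16.5 kcal/mol, is lower than that for the methyl member, 18.9 kcal/mol.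

Which distance at the transition state goes with the barrier in this pair?

In this pair the lower barrier in electronic energy above the separated molecules at ωB97M-V/def2-TZVP//B3LYP-D3(BJ)/def2-SVP in the gas phase goes with the shorter N3-C6 distance at the transition state.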